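Take the reaction `C1CC1[C:1](=[CH2:4])[CH2:5][N:9]=[N+:7]=[N-:3]>>C1CC1[C:1]([CH2:4][N:3]=[N+:7]=[N-:9])=[CH2:5]`, where the bond to make is N3-C4 and the bond to break is N9-C5. As drawn, from left to right, this step is a [3,3]-sigmatropic shift of an allylic azide (Winstein rearrangement). The molecules on the two sides of this step are the same, though atoms have changed places: the step is degenerate. The reactant is an allylic azide: a three-carbon chain C4, C1, C5 with a double bond between C4 and C1, and the azide chain N9, N7, N3 attached to C5 through N9. C1 carries a cyclopropyl group, and C4 and C5 are each methylene carbons with two hydrogens. N3 is the end nitrogen with the formal minus charge in the reactant; N9 has that charge in the product. In the product, the azide chain stands on C4 through N3. C5-C1 rises to a double bond. C1-C4 drops to a single bond. Each barrier stands above the reactant at its lowest located minimum; the barriers told here are electronic energies, all at B3LYP-D3(BJ)/def2-SVP; every structure stays as optimised in the gas phase; a solvent model changes the energy alone. This step's barrier stands at 25.3 kcal/mol in the gas phase and at 23.5 kcal/mol in a conductor-like polarizable continuum model of acetonitrile, a shift of -1.8 kcal/mol with the change of medium. Among the steps counted for the class, 140 in all, the shift of the barrier has -1.7 kcal/mol as its median and -2.6 kcal/mol to -0.7 kcal/mol as the span of eight in ten; this step belongs to those counted and lies within that span. With a further step of the class in view, to get the barrier in the conductor-like model of acetonitrile, take 1.7 kcal/mol off the one in the gas phase; the margin on that is 1.0 kcal/mol, the span's greatest distance from the median; the margin is on the shift alone, not on how true the continuum model is; the margin of this class is larger than half of its median shift (1.0 kcal/mol against 1.7 kcal/mol): in eight of ten counted steps the barrier shifts the same way, by -2.6 kcal/mol at one end and -0.7 kcal/mol at the other. On the present step 25.3 kcal/mol less 1.7 kcal/mol comes out at 23.6 kcal/mol, beside 23.5 kcal/mol computed in the conductor-like model of acetonitrile; the gap, 0.1 kcal/mol, lies inside the margin; without the 1.7 kcal/mol of the rule the gap is 1.8 kcal/mol.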